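The imine `[H]/[N:4]=[CH:5]\CN` carries one hydrogen on N4, and its carbon C5 carries one hydrogen and an aminomethyl group. The alkane `C[CH:8](C)[CH3:7]` has a central carbon C8 that bears H8, two methyl groups and a third methyl carbon, C7. H7 is one of the three hydrogens on C7. Written with labels, the reaction is `[H]/[N:4]=[CH:5]\CN.C[CH:8](C)[CH3:7]>>C[C:8](C)=[CH2:7].NC[CH2:5][NH2:4]`. The alkane gives `[CH2:7]=[C:8](C)C` and the imine gives the diamine `NC[CH2:5][NH2:4]`. H7 moves from C7 to N4, and H8 moves from C8 to C5. H8-C5 and H7-N4 form, while C8-H8 and C7-H7 break. C8-C7 rises to a double bond and C5-N4 drops to a single bond. The six atoms H7, C7, C8, H8, C5 and N4 form the ring of the transition state.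

The forecaster reasoned that a cyclic arrangement of six atoms would allow a concerted passage, and it expected one transition state with no intermediate. The forecaster argued that two strong carbon-hydrogen bonds of an unactivated alkane would have to break, and it concluded that they would fix the height of the barrier. The forecaster expected the step to be uphill, since dehydrogenating the alkane should cost more than hydrogenating the imine returns. It reasoned that an uphill step would put the transition state toward the product, and it expected a late transition state with both carbon-hydrogen bonds largely broken. The forecaster judged the methyl group at C7 to be the less willing donor, and it expected C7-H7 to be stretched before H7-N4 had substantially formed.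

By bond order is meant the Wiberg bond order in the IAO basis. Barriers are counted from the complex of the two partners; unless something else is named they are given in electronic energy, in the gas phase, at B3LYP-D3(BJ)/def2-SVP. H8 and H7 are the atoms to follow: at 4% of the stretch of the path in which the bonds change the electronic energy at B3LYP-D3(BJ)/def2-SVP in the gas phase is 14.3 kcal/mol above the complex of the two partners, with H8-C5 at 1.84 Å (bond order 0.05), H7-N4 at 1.95 Å (0.05), C8-H8 at 1.09 Å (0.88), C7-H7 at 1.10 Å (0.91).

Where does the transition state lie? The transition state lies at 56% of the stretch of the path in which the bonds change. The saddle point carries a 46.4 kcal/mol barrier in electronic energy above the complex of the two partners at B3LYP-D3(BJ)/def2-SVP in the gas phase. Right beside it stands a 54.6 kcal/mol barrier in electronic energy above the complex of the two partners at ωB97M-V/def2-TZVP//B3LYP-D3(BJ)/def2-SVP in the gas phase. On height: the blind forecast of 52.0 kcal/mol for the barrier in electronic energy above the complex of the two partners at B3LYP-D3(BJ)/def2-SVP in the gas phase was 5.6 kcal/mol too high. As for the position of the saddle point, the blind forecast that the transition state would be late does not hold: judged by how far the bond changes have come, the transition state is central.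

Do the bonds change together or one after the other? Along the path H7-N4 and H8-C5 change together, and along the path C7-H7 and C8-H8 change together. For H7, C7-H7 is half changed at 54% of the stretch of the path in which the bonds change, and H7-N4 is half changed at 55% of that stretch. The blind forecast that C7-H7 would change before H7-N4 along the path stays open: the calculation does not settle it. The forecast that the path would run in one stage holds: the path runs in one stage.

Attention turns to C8-H8 and C7-H7: at 100% of the stretch of the path in which the bonds change the electronic energy at B3LYP-D3(BJ)/def2-SVP in the gas phase is 19.9 kcal/mol above the complex of the two partners, with H8-C5 at 1.10 Å (bond order 0.89), H7-N4 at 1.02 Å (0.88), C8-H8 at 1.87 Å (0.05), C7-H7 at 2.00 Å (0.04). The point at 100% of that stretch is not the path's end: its energy stands 14.7 kcal/mol above the minimum at the product end of the path. The calculation gives a reaction energy of 5.2 kcal/mol in electronic energy between the minima at the two ends of the path at B3LYP-D3(BJ)/def2-SVP in the gas phase.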